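Bonds to track in `COc1ccccc1[N:1]1[CH2:3][C:4](C)(C)[C:6]1=O>>COc1ccccc1[N:1]=[C:6]=O.C[C:4](C)=[CH2:3]`: C4-C6 breaks and C3-N1 breaks, and no pair of atoms that is apart on the left ends up newly bonded on the right. As drawn, from left to right, this step is a [2+2] cycloreversion of a beta-lactam to an alkene and an isocyanate.

Note to self, reading the left side: the reactant is one molecule built on a four-membered ring, and the whole of the chemistry happens in that ring. N1 is the ring nitrogen and carries an aryl group, a phenyl ring with a methoxy group ortho to N1. C6 is the carbonyl carbon. C4 is a quaternary carbon with two methyl groups on it. C3 is a methylene carbon with two hydrogens. C4-C6 joins the quaternary carbon to the carbonyl carbon, and C3-N1 joins the methylene carbon to the nitrogen. These two bonds lie opposite each other in the ring, and each product keeps one adjacent pair of ring atoms: N1 and C6 in one, C3 and C4 in the other.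

Now the right side, which has two molecules. One is the aryl isocyanate, where N1-C6 rises to a double bond and C6 is the central carbon of the isocyanate group. The other is isobutene, where C4-C3 rises to a double bond, with C3 as its methylene end.

The level is B3LYP-D3(BJ)/def2-SVP in the gas phase, for geometries and harmonic frequencies too; in this class one molecule becomes two; both reaction energies are differences between the separate, relaxed molecules of the two sides, product side less reactant side; free energies are for ideal gases at 298.15 K, each species at 1 atm; the entropy term of a correction is minus that temperature times the change of entropy, so a loss of entropy gives it a plus sign. The correction of this step is -16.7 kcal/mol: its reaction energy is 15.4 kcal/mol in electronic energy and -1.3 kcal/mol in free energy. The entropy term alone comes to -13.7 kcal/mol: two molecules move and turn freely where one did, and what was vibration is now free motion; zero-point energy and thermal enthalpy make up the other -3.0 kcal/mol of the correction. Over 8,900 computed steps of every class in which one molecule becomes two (up to 27 non-hydrogen atoms), the middle one of the corrections is -15.2 kcal/mol; four in five stay between -17.1 kcal/mol and -13.4 kcal/mol; without a class to go by, the rule by the count of molecules gives the estimate: the electronic reaction energy less 15.2 kcal/mol, with a margin of 1.9 kcal/mol. That margin comes from the steps counted, most of which lose a small molecule, and does not hold for every class: many steps that split a molecule take off about 18 kcal/mol. For the 46 steps counted in this class alone the correction has a median of -16.8 kcal/mol and spans -17.9 kcal/mol to -16.2 kcal/mol in four cases of five; the step told here stands inside that range. With the class known, take 16.8 kcal/mol off a further step's electronic reaction energy to get the one in free energy, with a margin of 1.1 kcal/mol, and at least four in five of the counted corrections lie that near the median; both margins are on the correction between the two kinds of energy, neither on the level's own error. On this step the rule by the count of molecules gives 0.2 kcal/mol against -1.3 kcal/mol computed: 1.5 kcal/mol apart, inside the count's margin of 1.9 kcal/mol. By the class's median, 15.4 kcal/mol less 16.8 kcal/mol, the estimate for this step is -1.4 kcal/mol: a gap of 0.1 kcal/mol to the computed -1.3 kcal/mol, inside the class's margin of 1.1 kcal/mol; the nearer estimate is the class's.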